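Exam question: follow the step `C[CH2:7][OH:6].FC(F)[C:3](C1OCCO1)=[O:5]>>C[CH:7]=[O:6].FC(F)[C@@H:3](C1OCCO1)[OH:5]` along its path from the reactant end to the product end, and state how high its barrier stands and how its bonds change.

At the reactant end stand two molecules, the alcohol `C[CH2:7][OH:6]` and the carbonyl compound `[O:5]=[C:3](C(F)F)C1OCCO1`. In the alcohol, C7 carries a methyl group, H7 and O6, and O6 carries H6. In the carbonyl compound, C3 is double-bonded to O5 and carries a difluoromethyl group and a ring. That ring has five members, two of them oxygen atoms, and it is attached through the carbon between those two oxygens.

On the right of the arrow stand `C[CH:7]=[O:6]` and `[OH:5][C@@H:3](C(F)F)C1OCCO1`. H7 has moved from C7 to C3, a move from carbon to carbon, and H6 has moved from O6 to O5, a move from oxygen to oxygen. So two bonds form, H7-C3 and H6-O5, and two break, H7-C7 and O6-H6. C7-O6 rises to a double bond, and C3-O5 drops to a single bond. As drawn on the right, C3 bears four different groups: the former H7, O5 with the former H6 on it, the difluoromethyl group and the ring. The methyl group stays on C7.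

The step drawn here, read from left to right, is an uncatalysed transfer of two hydrogens from an alcohol to a carbonyl group.

Two conventions hold from here on. Unless the sentence names something else, read every energy as electronic energy at B3LYP-D3(BJ)/def2-SVP in the gas phase and every barrier as measured from the complex of the two partners. By bond order is meant the Wiberg bond order in the IAO basis, by charge the IAO charge.

The atoms to follow along the path are H7, between C7 and C3, and H6, between O6 and O5. In the calculation, once 3% of the stretch of the path in which the bonds change lies behind, the electronic energy at B3LYP-D3(BJ)/def2-SVP in the gas phase has come to 7.1 kcal/mol above the complex of the two partners; H7-C3 measures 1.92 Å (bond order 0.06), H6-O5 measures 1.76 Å (0.07), H7-C7 measures 1.11 Å (0.88), O6-H6 measures 0.97 Å (0.80).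

Where on the path does the transition state lie? The transition state lies at 56% of the stretch of the path in which the bonds change. How high does it stand? The computed climb is a 20.1 kcal/mol barrier above the complex of the two partners, in electronic energy at B3LYP-D3(BJ)/def2-SVP in the gas phase. Beside that barrier stands a 25.3 kcal/mol barrier above the complex of the two partners, in electronic energy at ωB97M-V/def2-TZVP//B3LYP-D3(BJ)/def2-SVP in the gas phase.

How far have the four forming and breaking bonds come at that point? Early or late is judged here by the bond orders: on average the four forming and breaking bonds have come 47% of their way at the transition state (early under 40%, late over 60%), which makes it central; the place on the way, in per cent of the stretch, is a second measure. How do H7-C7 and H7-C3 stand against each other there? At the transition state, H7-C7 and H7-C3 are about equally far along. And O6-H6 and H6-O5? At the transition state, H6-O5 and O6-H6 are about equally far along.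

Do H7-C7 and O6-H6, the two bonds that break, change together or one after the other? Along the path H7-C7 and O6-H6 change together. The path has a single stage.

Back to H7 and H6, now on the far side of the transition state. Once 97% of the stretch of the path in which the bonds change lies behind, the electronic energy at B3LYP-D3(BJ)/def2-SVP in the gas phase has come to 1.5 kcal/mol above the complex of the two partners; H7-C3 measures 1.10 Å (bond order 0.85), H6-O5 measures 0.98 Å (0.74), H7-C7 measures 1.78 Å (0.07), O6-H6 measures 1.61 Å (0.12). At 97% of that stretch the path is not yet at its end: the energy there lies 14.2 kcal/mol above the minimum at the product end of the path. For the step the calculation gives a -12.7 kcal/mol reaction energy between the minima at the two ends of the path, in electronic energy at B3LYP-D3(BJ)/def2-SVP in the gas phase.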